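What has to happen to get from one side of this reaction to the other, `C[S@@:4]([CH2:9][CH:8]=[CH2:6])=[N:2]S(=O)(=O)c1ccc([N+](=O)[O-])cc1>>C[S:4][N:2](S(=O)(=O)c1ccc([N+](=O)[O-])cc1)[CH2:6][CH:8]=[CH2:9]`, and how high is the barrier of the step?

The bond C6-N2 has to form and the bond C9-S4 has to break. As drawn, from left to right, this step is a [2,3] rearrangement of an allyl sulfilimine to an N-allyl sulfenamide.

Start with the reactant. S4 is the sulfur of the sulfilimine, and it carries three partners: a methyl group, the allyl group through its methylene carbon C9, and N2 through a double bond. The allyl group runs from C9 through the methine carbon C8 to the terminal methylene carbon C6, and C6-C8 is drawn as its double bond. N2 carries a sulfonyl group as well as S4, and the sulfur of that sulfonyl group stands on a benzene ring with a nitro group in the para position.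

C6, the carbon that receives N2, lies at the end of the allyl chain opposite to C9, two bonds away from it. Along the chain, C6-C8 drops to a single bond and C8-C9 rises to a double bond.

In the product, N2 bears three single bonds: to S4, to the sulfonyl group and to C6. S4 now bears the methyl group and N2 alone, and C9 has become the terminal methylene carbon of a new alkene end.

Geometries from B3LYP-D3(BJ)/def2-SVP; on them electronic energies in the gas phase, barriers from the reactant at its lowest located minimum.

The barrier of this step: 14.5 kcal/mol at B3LYP/def2-SVP; 11.0 kcal/mol at B3LYP-D3(BJ)/def2-SVP; the move, -3.5 kcal/mol.

The moves of 70 steps computed alike in its class have the median -2.0 kcal/mol; eight of ten of those steps lie between -3.3 kcal/mol and -0.8 kcal/mol: this step lies under the lower end of that span.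

What carries over to a next step computed alike is the barrier at B3LYP/def2-SVP plus the class's median, with an allowance of 1.3 kcal/mol, as an estimate of the barrier at B3LYP-D3(BJ)/def2-SVP: among the steps counted the allowance covered eight of ten or more.

The bare distance between this step's two barriers is 3.5 kcal/mol; the sum with the median is 12.5 kcal/mol, 1.5 kcal/mol the distance left: outside the allowance.

None of the 70 steps counted is this step. With the geometries unchanged, a better level, ωB97M-V/def2-TZVP, gives this step a barrier of 23.5 kcal/mol.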